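Every bond, every ring and the amide link itself stay the same on both sides of this step, and one drawing covers start and end: `C1NCCC(C1)CNc1[n:4]c2[c:1]([cH:7]nn2cc1)[C:5]([NH:2][c:8]1[cH:6][nH]c2ccc(nc21)-c1c(F)cccc1F)=[O:3]`

Keep an eye on C5-N2: C5 carries O3 and, through C1, the fused pyrazole-pyrimidine rings, while N2 carries H2 and the azaindole carbon C8. What happens here is a rotation about the carbon-nitrogen bond of an N-aryl amide. Before the turn C8 stands on the side of O3, and after the turn H2 does. OrbMol v2 (a neural network potential) gave coordinates and energies.

The forecaster read C5-N2 as the partial double bond of a secondary amide and judged the start unusually well stabilised, with H2 pointing at N4 to complete a hydrogen-bonded ring and O3 sitting near the hydrogen on C6. Turning the axis, the forecaster reasoned, had to break the amide resonance and pull H2 away from N4. A plain anilide served the forecaster as the baseline, with the electron-rich acyl ring taking a little off the cost and the lost hydrogen bond adding to it. For the end, the forecaster pictured H2 beside O3 and C8 facing the acyl ring, a form that had lost the hydrogen bond and the favourable dipole arrangement and had its azaindole pushed out of plane by crowding. The forecaster therefore placed the end uphill by the anilide's penalty plus the price of the lost contacts. At the saddle point, the forecaster pictured the nitrogen pyramidalising and the axis stretching as it lost its double-bond character.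

Energies are gas-phase electronic energy, measured from the first minimum, save where noted. The calculation yields a saddle point 18.6 kcal/mol above the start in electronic energy. The barrier is that of one starting conformer. The forecast of 20.0 kcal/mol for the barrier in electronic energy ended up 1.4 kcal/mol too high. The thermal terms give 18.8 kcal/mol as the free energy of activation at 298 K (low modes treated after Grimme). The step ends 8.0 kcal/mol above its start in electronic energy. In free energy at 298 K the end lies at 8.5 kcal/mol against the start. For the end minus the start in electronic energy the guess came to 9.0 kcal/mol, 1.0 kcal/mol too high. The energy notes also list a return barrier of 10.6 kcal/mol in electronic energy. The potential was fitted to ωB97M-V with def2-TZVPD.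

Now the shape of things. Before the turn C5-N2 is 1.37 Å, at the saddle point 1.44 Å, after the turn 1.38 Å. For the axis at the saddle point the guess, 1.44 Å, equals what was computed. The total of the bond angles around N2 reads about 345° at the saddle point, against 360° before the turn and 359° after the turn. At the saddle point C5-O3 is 1.21 Å; it is 1.22 Å before the turn and 1.22 Å after the turn. The dihedral angle O3-C5-N2-H2 runs from about 180° before the turn to 110° in the transition structure and to about 10° after the turn. The dihedral angle O3-C5-N2-C8 is about 5° before the turn, -116° at the saddle and about -160° after the turn. At the transition state both groups on N2 lean away from O3, one on each face of the carbonyl plane. At the transition state the distance H2···N4 stands at 3.0 Å; it is 2.1 Å before the turn and 4.1 Å after the turn. The group joined through N2-C8 turns as well. Before the turn the tilt about N2-C8, counted from flat, is about 10°, at the transition state about 20°, after the turn about 35°. The departure from flat about C5-C1 passes from about 5° before the turn to about 0° at the transition state and to about 30° after the turn. One last note for the file. Just one of the two paths over the top was calculated.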